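How far have the two new carbon-carbon bonds come at the transition state of this step, and what does reaching it cost? The reaction as drawn is `O=C[c:1]1nc[cH:9][n:7][n:6]1.CC(C)(C)C[C:3]#[CH:8]>>CC(C)(C)C[c:3]1[cH:9]cn[c:1](C=O)[cH:8]1.[N:7]#[N:6]`. As drawn, from left to right, this step is a Diels-Alder reaction of a triazine or pyridazine with an alkyne in which dinitrogen leaves in the same kinetic step. From the saddle point the path followed at this level leads down to the aromatic ring and dinitrogen and passes the bicyclic adduct's geometry without stopping at a minimum. Partner A is `O=C[c:1]1nc[cH:9][n:7][n:6]1`, which bears C1, N6, N7 and C9, and partner B is `[CH:8]#[C:3]CC(C)(C)C`, which bears C3 and C8. The six-membered ring of partner A holds three nitrogen atoms; C1 carries the aldehyde group and is bonded to N6, and N7, bonded to N6, is also bonded to C9. In partner B, C3 bears the neopentyl group and C8 bears hydrogen, and the two are joined by a triple bond. From the structures, two bonds must form, C1-C8 and C9-C3, and two must break, C1-N6 and N7-C9, which frees N6 and N7 as dinitrogen. Three questions stand open: do the two new bonds form in step, do the ring bonds to nitrogen give way at the same stage, and which partner supplies electrons?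

The bond orders are of Wiberg's kind, in the IAO basis and the charges are IAO charges, at B3LYP-D3(BJ)/def2-SVP. Turning to the saddle point, the optimised structure has C1-C8 at 2.14 Å and C9-C3 at 2.19 Å and C1-N6 at 1.40 Å and N7-C9 at 1.38 Å at the transition state. The two bonds to the nitrogen pair begin the path with C1-N6 measuring 1.34 Å at the reactant end of the path and N7-C9 measuring 1.33 Å. For the new bonds, C1-C8 has made 25% of its change in bond order at the transition state, and C9-C3 has made 24% of its change in bond order. Along the path C1-C8 and C9-C3 change together. On the nitrogen side, C1-N6 has made 17% of its change in bond order at the transition state, and N7-C9 has made 15% of its change in bond order. Along the path C1-C8 changes before C1-N6, and along the path N7-C9 lags behind C9-C3. The path runs in two stages through a single transition state, with no minimum between them. On average the four forming and breaking bonds stand at 20% of their change in bond order at the transition state, and the transition state is early.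

What moves at the saddle point? The structure has a single imaginary frequency of 471i cm-1. In that mode, C1-C8 makes up 51% of the stretching of the four forming and breaking bonds in the imaginary mode, and C9-C3 makes up 46% of the stretching of the four forming and breaking bonds in the imaginary mode. As for the electrons, partner B has given up 0.11 e of charge at the transition state, and partner A has taken up 0.11 e of charge at the transition state. Among the frontier orbitals, the gap from the HOMO of partner B to the LUMO of partner A at B3LYP-D3(BJ)/def2-SVP, 4.4 eV, is smaller than the gap from the HOMO of partner A to the LUMO of partner B at B3LYP-D3(BJ)/def2-SVP, 7.9 eV.

What remains is the height of the climb. Unless something else is named, an energy here is an electronic energy at ωB97M-V/def2-TZVP on geometries from B3LYP-D3(BJ)/def2-SVP in the gas phase and a barrier is counted from the complex of the two partners. The calculation gives a barrier that comes to 26.3 kcal/mol above the complex of the two partners, in electronic energy at ωB97M-V/def2-TZVP//B3LYP-D3(BJ)/def2-SVP in the gas phase. What does bending each partner into shape cost? The 24.7 kcal/mol of electronic energy to distort partner A, the 12.4 kcal/mol of electronic energy to distort partner B and the electronic interaction energy of -18.2 kcal/mol between them add up to the barrier of 18.9 kcal/mol in electronic energy above the separated molecules at B3LYP-D3(BJ)/def2-SVP in the gas phase. The step closes in the calculation with a reaction energy that comes to -103.5 kcal/mol between the minima at the two ends of the path, in electronic energy at ωB97M-V/def2-TZVP//B3LYP-D3(BJ)/def2-SVP in the gas phase.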